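Question: for the cycloaddition of `C=CC(=C)Br` with `C=CC(=O)OCC#N`, what does "the barrier" amount to, and how does its value depend on the kind of energy quoted?

Start with the structures as drawn. In `Br[C:8]([CH:1]=[CH2:7])=[CH2:3]` the four carbons C7, C1, C8 and C3 make up a chain of two double bonds, and the bromine sits on the inner carbon C8, next to the methylene end C3. In `N#CCOC(=O)[CH:4]=[CH2:2]` the alkene carbon C4 bears the ester group, whose oxygen carries a cyanomethyl group, while C2 is a plain methylene end. Two bonds form: C7-C2 closes, and C3-C4 closes. C7-C1, C8-C3 and C2-C4 each drop to a single bond, and C1-C8 rises to a double bond. The product `N#CCOC(=O)[C@H:4]1[CH2:3][C:8](Br)=[CH:1][CH2:7][CH2:2]1` is a cyclohexene with bromine on the ring double bond at C8 and the ester group on the saturated carbon C4. At the transition state the reacting atoms form a ring of six atoms, in the exo shape, with the ester carbonyl group s-cis to the reacting C2-C4 double bond.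

The forecaster reasoned that the bromine would help the barrier only slightly. It reasoned that the cyanomethyl group should make the ester a somewhat better acceptor than a plain alkyl ester. The forecaster thought that the exo, s-cis path should lie somewhat above the best path of an ordinary uncatalysed cycloaddition. For the reaction energy, the forecaster argued that trading two pi bonds for two sigma bonds should release much energy, and it thought that the bromine would change this hardly at all.

As a convention, energies are given in electronic energy at ωB97M-V/def2-TZVP//B3LYP-D3(BJ)/def2-SVP in the gas phase, unless something else is named, and a barrier is counted from the separated molecules. For this saddle point the calculation finds a barrier of 15.7 kcal/mol in electronic energy above the separated molecules at ωB97M-V/def2-TZVP//B3LYP-D3(BJ)/def2-SVP in the gas phase. The blind forecast of 21.0 kcal/mol for the barrier in electronic energy above the separated molecules at ωB97M-V/def2-TZVP//B3LYP-D3(BJ)/def2-SVP in the gas phase was 5.3 kcal/mol too high. Turning to the energy of the product side: the blind forecast of -40.0 kcal/mol for the reaction energy in electronic energy between the separate, relaxed molecules of the two sides at ωB97M-V/def2-TZVP//B3LYP-D3(BJ)/def2-SVP in the gas phase was 8.4 kcal/mol too high.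

Now the same saddle point in other kinds of energy. As the opening correction, going from electronic energy to electronic energy with zero-point energy at B3LYP-D3(BJ)/def2-SVP in the gas phase raises the barrier, counted from the separated molecules, by 1.8 kcal/mol. For the thermal step, going from electronic energy to enthalpy at B3LYP-D3(BJ)/def2-SVP in the gas phase raises the barrier, counted from the separated molecules, by 1.1 kcal/mol. With the harmonic treatment throughout one obtains a barrier of 30.7 kcal/mol in free energy (harmonic, 1 atm) above the separated molecules at ωB97M-V/def2-TZVP//B3LYP-D3(BJ)/def2-SVP in the gas phase. Changing the standard state alone leaves a barrier of 28.8 kcal/mol in free energy (harmonic, 1 M) above the separated molecules at ωB97M-V/def2-TZVP//B3LYP-D3(BJ)/def2-SVP in the gas phase.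

In the treatment of low modes after Grimme, the entropy of each vibration lies between that of a harmonic oscillator and that of a free rotor, nearer to the rotor the softer the vibration is, while zero-point energy and enthalpy stay harmonic. Treated in this way, the saddle point has a barrier of 31.7 kcal/mol in free energy (low modes after Grimme, 1 atm) above the separated molecules at ωB97M-V/def2-TZVP//B3LYP-D3(BJ)/def2-SVP in the gas phase. The remaining combination is a barrier of 29.8 kcal/mol in free energy (low modes after Grimme, 1 M) above the separated molecules at ωB97M-V/def2-TZVP//B3LYP-D3(BJ)/def2-SVP in the gas phase.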